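`c1(cc[c:2]([c:3]([cH:6]1)-[c:4]1[c:5]([Br:9])cn[n:8]1[CH3:7])[O:1]C(C)C)NC(=O)Nc1ccc(cc1)Cl`

The part that moves is the single bond C3-C4, the one link between a benzene ring and a pyrazole ring. Here is the whole molecule: `c1(cc[c:2]([c:3]([cH:6]1)-[c:4]1[c:5]([Br:9])cn[n:8]1[CH3:7])[O:1]C(C)C)NC(=O)Nc1ccc(cc1)Cl`. No bond is made or broken on this path, and the drawing stands for both ends of it. In this note I keep to that link and the atoms around it. Geometries and energies were computed with OrbMol v2, a neural network potential. Now read outward from the link. C3 sits in the benzene ring between C2 and C6, and C4 sits in the pyrazole ring between C5 and N8. Next to the axis, C2 bears an ether oxygen, C6 bears a hydrogen, C5 bears a bromine and N8 bears a methyl group. O1 carries an isopropyl group, and H7 is one of the hydrogens of the methyl group on N8. Across the benzene ring, a urea leads off to a chlorophenyl ring; that arm stands well away from the link and simply rides along. The motion is the passage of two joined aromatic rings through one plane. Going through the plane brings C2 past N8 and C6 past C5.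

The drawing leaves several things open. How far out of the plane do the rings sit at rest? How near do the neighbouring groups come when the rings line up? Does the link itself stretch during the passage, and does the angle at C4 open or shut? How tall is the climb, and do the two ends differ in energy?

Take the shape first. Before the turn the twist about C3-C4 is about 60°, at the transition state 1°, after the turn about 60°. At the transition state the dihedral angle C2-C3-C4-C5 comes to 179°. At the transition state, where C2 meets N8, O1···H7 is down to 2.31 Å. Where C6 passes C5, the nearest approach is H6···Br9 at 2.32 Å. At the transition state C3-C4 stands at 1.50 Å; it is 1.47 Å before the turn and 1.47 Å after the turn. The angle C3-C4-C5 moves from 130° through 128° in the transition state to 130°.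

Now for the energies. Numbers mean gas-phase electronic energy, counted from the starting minimum. The turn costs a climb of 17.0 kcal/mol to the saddle point. One starting conformer lies behind the barrier. End minus start is 0.2 kcal/mol, too little to call one the lower. The potential approximates ωB97M-V with def2-TZVPD. Keep one limit of this note in mind when planning around the molecule. Only this passage was computed, not the one that brings C2 past C5.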